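`C/[N:4]=[N+:5](\C)[N-:2]C(=O)C(F)(F)F.C[CH:1]=[CH2:6]`

Two bonds have to form: N4-C1 and N2-C6, in `C/[N:4]=[N+:5](\C)[N-:2]C(=O)C(F)(F)F.C[CH:1]=[CH2:6]>>C[N:4]1[N:5](C)[N:2](C(=O)C(F)(F)F)[CH2:6][C@H:1]1C`. No atom leaves. N4-N5 drops to a single bond. C1-C6 drops to a single bond. I trace the drawn product and find a five-membered ring: C1, C6, N2, N5, N4. Now I read the groups. C1 carries a methyl group. C6 is the methylene end of the alkene. N4 and N5 each carry a methyl group. N2 carries the trifluoroacetyl group, its carbonyl carbon bonded straight to N2.

Now the second reaction: `CC[N-:2]/[N+:5](C)=[N:4]/C.C[CH:1]=[CH2:6]>>CC[N:2]1[N:5](C)[N:4](C)[C@H:1](C)[CH2:6]1`. I compare the two drawings atom by atom. The alkene is the same. N4 and N5 carry the same methyl groups. One thing differs: N2 carries an ethyl group here. I place that change exactly. It sits directly on N2, an atom that gains a bond in this step. N4 is reached from N2 through N5.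

I will want bond orders, and I fix the term now. By bond order is meant the Wiberg bond order in the IAO basis, at B3LYP-D3(BJ)/def2-SVP.

I write down what is open. How high is each barrier? Is N2-C6, the new bond on the changed atom, ahead of N4-C1 or behind it at each transition state? Where does each step end?

I take the barrier now. Unless the sentence names something else, read every energy as electronic energy at ωB97M-V/def2-TZVP on geometries from B3LYP-D3(BJ)/def2-SVP in the gas phase and every barrier as measured from the separated molecules. Each member's transition state is the endo one; the exo paths are not compared here. For the swap on N2, going from the trifluoroacetyl member to the ethyl member raises the barrier in electronic energy above the separated molecules at ωB97M-V/def2-TZVP//B3LYP-D3(BJ)/def2-SVP in the gas phase by 12.4 kcal/mol, from 15.0 kcal/mol to 27.4 kcal/mol.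

Next come the transition states, one member at a time. The bond on the changed atom is N2-C6. I ask about it now, with N4-C1 as its partner at the other end of the new ring. Which of the two has come further in the trifluoroacetyl member? I settle that one. At the transition state of the trifluoroacetyl member, N4-C1 and N2-C6 are about equally far along. I put the same question to the ethyl member. At the transition state of the ethyl member, N2-C6 and N4-C1 are about equally far along.

I set the two members side by side, bond by bond. The two members are about the same in the mean share of their change in bond order that the two forming bonds have made, the share of its change in bond order that N4-C1 has made, the share of its change in bond order that N2-C6 has made and the synchronicity, all at the transition state.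

That leaves the end of the path. I look at the two drawn products once more. In each, N2 has three bonds: to N5, to C6 and to its own group. How do the two steps compare at that end? The reaction energy in electronic energy between the separate, relaxed molecules of the two sides at ωB97M-V/def2-TZVP//B3LYP-D3(BJ)/def2-SVP in the gas phase for the trifluoroacetyl member, -45.6 kcal/mol, is lower than that for the ethyl member, -36.5 kcal/mol.

One more pair of barriers stands open, and I read it as it comes. The barrier in electronic energy above the separated molecules at B3LYP-D3(BJ)/def2-SVP in the gas phase for the trifluoroacetyl member, 6.2 kcal/mol, is lower than that for the ethyl member, 22.1 kcal/mol.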